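Which bonds have to be made and broken when the two molecules of `[CH:8]#[N+:3][CH2-:9].C[N:1](C)/[CH:2]=[CH:5]/C=O>>C[N:1](C)[C@H:2]1[CH:8]=[N:3][CH2:9][C@@H:5]1C=O` combine?

As drawn, from left to right, this step is a 1,3-dipolar cycloaddition of a nitrile ylide to an alkene.

Two bonds form, C8-C2 and C9-C5, and none of the drawn links between atoms breaks. C2-C5 drops to a single bond, and the carbon-nitrogen triple bond of the ylide is drawn as a double bond in the product. The ylide is a chain of three heavy atoms, C8, N3 and C9. C8 carries one hydrogen and is triply bonded to N3, which bears a positive formal charge. C9 is a methylene end with a negative formal charge. The alkene has a trans double bond as drawn: C2 carries one hydrogen and the dimethylamino group through N1, and C5 carries one hydrogen and the formyl group. The ring closed in the product has five atoms: C2, C8, N3, C9 and C5. In the product N3 and C9 carry no formal charge, and C2 and C5 are stereocentres, each drawn with a set configuration.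

Nothing was optimised in a solvent model: the gas-phase geometries are kept, and the energy in such a model is computed on them as they are; the zero of every barrier is the separated molecules; barriers are told in electronic energy, at B3LYP-D3(BJ)/def2-SVP. For this step a barrier of 5.6 kcal/mol in the gas phase stands beside one of 8.3 kcal/mol in a conductor-like polarizable continuum model of acetonitrile, and the shift is +2.7 kcal/mol. With 166 steps of this class counted, this change of medium moves the barrier by +1.8 kcal/mol in the median; +0.8 kcal/mol to +2.7 kcal/mol covers eight of ten steps; this step is one of the counted; it lies at the upper edge of that span. Where a further step of this class comes in, add 1.8 kcal/mol to the value in the gas phase, and the result estimates that step's barrier in the conductor-like model of acetonitrile, plus or minus 1.0 kcal/mol, the span's greatest distance from the median; the margin takes up the spread of the shift: how near a continuum model comes to a real solvent is another matter; with 1.0 kcal/mol of margin on 1.8 kcal/mol, eight cases of ten share the sign of the shift, while its size runs from +0.8 kcal/mol to +2.7 kcal/mol. For the step at hand, 5.6 kcal/mol plus 1.8 kcal/mol gives 7.4 kcal/mol; computed in the conductor-like model of acetonitrile, the barrier is 8.3 kcal/mol, so that 0.9 kcal/mol lies between the two, inside the margin; the barrier in the gas phase, left as it is, lies 2.7 kcal/mol from the value computed in the conductor-like model of acetonitrile.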